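`C[C@:6]1([N+](=O)[O-])[CH:2]=[CH:4][O:5]1>>C/[C:6]([N+](=O)[O-])=[CH:2]/[CH:4]=[O:5]`

`C[C@@:6]1(c2c(F)c(F)c(F)c(F)c2F)[CH:2]=[CH:4][O:5]1>>C/[C:6](c1c(F)c(F)c(F)c(F)c1F)=[CH:2]/[CH:4]=[O:5]`

The two reactions drawn here belong to one class: read from left to right, each is a four-electron ring opening of a 2H-oxete.

The nitro member and the pentafluorophenyl member differ in one group: a nitro group, bound through its nitrogen, in the one, and a pentafluorophenyl ring, bound through a ring carbon, in the other. Each reactant is a four-membered ring of one oxygen and three carbons, with one carbon-carbon double bond inside the ring. The ring atoms are O5, C6, C2 and C4: O5 is joined to C4 and to C6, and C2 and C4 share the double bond. C2 and C4 each carry one hydrogen. C6 is the saturated ring carbon; it carries a methyl group and the varied group, has four different neighbours and is drawn as a stereocentre.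

The bond changes are the same in both members. O5-C6 breaks, and this opens the ring. O5-C4 rises to a double bond, C2-C6 rises to a double bond, and C4-C2 drops to a single bond. The varied group therefore sits directly on C6, an atom that loses its bond to O5, and it stays bonded to C6 in the product. Each product is an open-chain unsaturated aldehyde, with C4 as the aldehyde carbon and O5 as its oxygen.

At 1.0 kcal/mol or less a gap counts as too close to call; each structure is the one optimised at B3LYP-D3(BJ)/def2-SVP, whatever the level of its energy; the numbers compared are electronic energies in the gas phase; a barrier means, for both members, the height above the reactant at its lowest located minimum.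

The nitro member's barrier stands at 26.0 kcal/mol and the pentafluorophenyl member's at 23.9 kcal/mol at B3LYP-D3(BJ)/def2-SVP, a gap of 2.1 kcal/mol with the pentafluorophenyl member as the lower.

At ωB97M-V/def2-TZVP one finds a barrier of 29.8 kcal/mol for the nitro member and of 28.4 kcal/mol for the pentafluorophenyl member; between the two lies a gap of 1.4 kcal/mol, the pentafluorophenyl member being the lower.

Set against B3LYP-D3(BJ)/def2-SVP, ωB97M-V/def2-TZVP moves the nitro member's barrier by +3.8 kcal/mol and the pentafluorophenyl member's by +4.5 kcal/mol; the gap, the pentafluorophenyl member's barrier less the nitro member's, goes from -2.1 kcal/mol to -1.4 kcal/mol: a move of 0.7 kcal/mol.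

With 368 pairs of 264 reactions of this class counted, a gap moves by 0.3 kcal/mol in the median where a barrier moves by 3.5 kcal/mol (sizes alone), and by 1.5 kcal/mol or less in eight pairs of ten; the order that is called at B3LYP-D3(BJ)/def2-SVP, in 296 pairs, stands at ωB97M-V/def2-TZVP in 279, is turned round in none and is too close to call in 17; this pair is among those counted.

As for a further pair of this class, the estimate of the gap at ωB97M-V/def2-TZVP is the gap at B3LYP-D3(BJ)/def2-SVP, to within 1.5 kcal/mol in eight cases of ten; a barrier by itself moves by 3.5 kcal/mol in the median, at least twice as far as a gap (0.3 kcal/mol); how true either level is lies outside these numbers.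

The gap of this pair moves by 0.7 kcal/mol, which lies within the 1.5 kcal/mol that covers eight cases of ten; the pentafluorophenyl member has the lower barrier at B3LYP-D3(BJ)/def2-SVP and at ωB97M-V/def2-TZVP alike: the order holds.

How often such an estimate holds was counted on some computed cases of the class; for further cases it may hold less often.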